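`FC/[C:2](=[O+:5]/[O-:4])[CH2:9]F>>FC/[C:2]([O:5][OH:4])=[CH:9]/F`

`CCC/[C:2]([CH2:9]CC)=[O+:5]/[O-:4]>>CCC/[C:2](=[CH:9]/CC)[O:5][OH:4]`

The two reactions drawn here belong to one class: read from left to right, each is a 1,4-shift of a hydrogen from the syn alkyl group of a carbonyl oxide to its end oxygen.

In both reactions the reactant has the same reacting core: C2 is double-bonded to O5, which bears a formal positive charge, and O5 is bonded to O4, which bears a formal negative charge. C2 also carries C9, and C9 bears H9 and a second hydrogen. In the same step, the H9-O4 bond forms, the H9-C9 bond breaks, C9-C2 rises to a double bond, and C2-O5 drops to a single bond. The group that is changed stands on C9, the atom whose bond to H9 breaks: a fluorine atom in the fluoro member, an ethyl group in the ethyl member. The second substituent on C2, further off, is a fluoromethyl group in the fluoro member and a propyl group in the ethyl member. The products are vinyl hydroperoxides, with O4 bearing the former H9 and O5 joining O4 to C2.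

Which barrier is the lower is said only for gaps over 1.0 kcal/mol; each structure is the one optimised at B3LYP-D3(BJ)/def2-SVP, whatever the level of its energy; for either member a barrier is the height above the reactant at its lowest located minimum; every barrier below is an electronic energy in the gas phase.

The barriers at B3LYP-D3(BJ)/def2-SVP are 27.9 kcal/mol for the fluoro member and 18.4 kcal/mol for the ethyl member; the ethyl member's is the lower by 9.5 kcal/mol.

The fluoro member's barrier stands at 28.9 kcal/mol and the ethyl member's at 20.2 kcal/mol at B3LYP-D3(BJ)/def2-TZVP: the two lie 8.7 kcal/mol apart, and the ethyl member has the lower barrier.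

Going from B3LYP-D3(BJ)/def2-SVP to B3LYP-D3(BJ)/def2-TZVP, the barrier of the fluoro member moves by +1.0 kcal/mol, that of the ethyl member by +1.8 kcal/mol; the ethyl member's barrier less the fluoro member's makes a gap of -9.5 kcal/mol before the change and of -8.7 kcal/mol after, a move of 0.8 kcal/mol.

For the 82 pairs counted in this class, which 38 reactions make up, 1.4 kcal/mol is the median size of a barrier's move and 0.4 kcal/mol that of a gap's; eight of ten gaps move by 0.9 kcal/mol or less; 54 of the pairs have a gap that is called at B3LYP-D3(BJ)/def2-SVP: at B3LYP-D3(BJ)/def2-TZVP the order is kept in 51 of these, turned round in none and too close to call in 3; this pair is one of those counted.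

With a further pair of the class in view, what the gap is at B3LYP-D3(BJ)/def2-SVP serves as the estimate at B3LYP-D3(BJ)/def2-TZVP, and 0.9 kcal/mol is what eight of ten keep within; a single barrier is another matter: its median move, 1.4 kcal/mol, is at least twice the gap's, 0.4 kcal/mol; what is counted is how the change of level carries through a pair, not the error of either level.

This pair's own move of the gap, 0.8 kcal/mol, lies within the 0.9 kcal/mol of eight in ten; the pair's order holds: the ethyl member has the lower barrier at B3LYP-D3(BJ)/def2-SVP and at B3LYP-D3(BJ)/def2-TZVP.

How often such an estimate holds was counted on some computed cases of the class; for further cases it may hold less often.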